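Two bonds concern you in `CC(C)(C)OC(=O)N1CCC(Cc2cccc(C(F)(F)F)c2)([C:6](=O)[O-:7])CC1.[CH3:3][Cl:2]>>CC(C)(C)OC(=O)N1CCC(Cc2cccc(C(F)(F)F)c2)([C:6](=O)[O:7][CH3:3])CC1.[Cl-:2]`: O7-C3 forms and C3-Cl2 breaks. Read left to right, the step is a substitution of halide by a carboxylate. What do you see on the left? In the substrate, O7 bears the negative charge and sits on C6, and C6 hangs on a six-membered ring that holds one nitrogen. In the chloromethane, C3 is a methyl carbon bonded to Cl2. And on the right? O7 belongs to a methyl ester, bonded to C3, and Cl2 stands alone as chloride, with the charge on it.

So how high is the barrier of this step? Is that one number, or several? And counted from what? Let us fix the ground: the zero is the separated molecules, the scale gas-phase electronic energy, unless said otherwise. OrbMol v2, a neural network potential, gave the geometries and energies. For the saddle point of this step you get a 6.9 kcal/mol barrier above the separated molecules, in electronic energy. Only one starting conformer was followed.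

Is that the whole answer? Change the kind of energy and see. What does the treatment of low modes after Grimme do? In it, each vibration's entropy lies between that of a harmonic oscillator and that of a free rotor, the softer vibration standing closer to the rotor, while zero-point energy and enthalpy stay harmonic. The barrier, counted from the separated molecules, rises by 11.8 kcal/mol when free energy (298 K, 1 atm, low modes after Grimme) takes the place of electronic energy. Most of that rise is the price of joining two freely moving molecules into one. Your number for the same saddle point is now an 18.7 kcal/mol barrier above the separated molecules, in free energy.

Now the other question: from where do you count? Two partners give you two zeros. Counted from the complex of the two partners the barrier in electronic energy is 10.5 kcal/mol higher than counted from the separated molecules. The saddle point then carries a 17.4 kcal/mol barrier above the complex of the two partners, in electronic energy. Turn to the other kind of energy and you read a 19.5 kcal/mol barrier above the complex of the two partners, in free energy. The potential learned to reproduce ωB97M-V/def2-TZVPD energies and forces.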